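`C[C:9](/[CH:4]=[C:1](/c1cccc(C#N)c1)[CH:8]=[CH2:2])=[C:7]=O`

A: Start with the carbons at the ends of the new bond. C7 is the central carbon of a ketene, double-bonded to oxygen and to C9. C9 carries a methyl group and is tied to C4. At the other end, C2 is the methylene terminus of the vinyl group, double-bonded to C8. C8 is attached to C1, which carries a phenyl ring with a cyano group in the meta position, and C1 is double-bonded to C4.

B: Show me the whole step.

A: As drawn, it is `C[C:9](/[CH:4]=[C:1](/c1cccc(C#N)c1)[CH:8]=[CH2:2])=[C:7]=O>>C[C:9]1=[CH:4][C:1](c2cccc(C#N)c2)=[CH:8][CH2:2][C:7]1=O`.

B: The step drawn here, read from left to right, is a six-electron ring closure of a dienylketene to a cyclohexa-2,4-dienone.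

A: C7-C2 forms. C9-C4 rises to a double bond, and so does C1-C8. C7-C9 drops to a single bond, as do C4-C1 and C8-C2.

B: How high is the saddle point? And how does that number move from one kind of energy to the next?

A: From here on, energies are given in electronic energy at ωB97M-V/def2-TZVP//B3LYP-D3(BJ)/def2-SVP in the gas phase, unless something else is named, and a barrier is counted from the minimum at the reactant end of the path. For this step the calculation gives a barrier of 10.1 kcal/mol in electronic energy above the minimum at the reactant end of the path at ωB97M-V/def2-TZVP//B3LYP-D3(BJ)/def2-SVP in the gas phase.

B: Now add zero-point energy.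

A: With it, the step has a barrier of 9.7 kcal/mol in electronic energy with zero-point energy above the minimum at the reactant end of the path at ωB97M-V/def2-TZVP//B3LYP-D3(BJ)/def2-SVP in the gas phase.

B: And enthalpy?

A: The calculation has a barrier of 9.1 kcal/mol in enthalpy above the minimum at the reactant end of the path at ωB97M-V/def2-TZVP//B3LYP-D3(BJ)/def2-SVP in the gas phase.

B: And the next kind?

A: The step needs a barrier of 10.7 kcal/mol in free energy (harmonic, 1 atm) above the minimum at the reactant end of the path at ωB97M-V/def2-TZVP//B3LYP-D3(BJ)/def2-SVP in the gas phase.

B: What changes under the treatment of low modes after Grimme?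

A: Each vibration's entropy lies between that of a harmonic oscillator and that of a free rotor, the softer vibration standing closer to the rotor, while zero-point energy and enthalpy stay harmonic. Applied to this step, it gives a barrier of 10.5 kcal/mol in free energy (low modes after Grimme, 1 atm) above the minimum at the reactant end of the path at ωB97M-V/def2-TZVP//B3LYP-D3(BJ)/def2-SVP in the gas phase.

B: And the standard state?

A: With the other standard state, the harmonic treatment has a barrier of 10.7 kcal/mol in free energy (harmonic, 1 M) above the minimum at the reactant end of the path at ωB97M-V/def2-TZVP//B3LYP-D3(BJ)/def2-SVP in the gas phase. The Grimme treatment has a barrier of 10.5 kcal/mol in free energy (low modes after Grimme, 1 M) above the minimum at the reactant end of the path at ωB97M-V/def2-TZVP//B3LYP-D3(BJ)/def2-SVP in the gas phase.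

B: Where does the step lead?

A: The step shows a -33.2 kcal/mol reaction energy in electronic energy between the minima at the two ends of the path at ωB97M-V/def2-TZVP//B3LYP-D3(BJ)/def2-SVP in the gas phase. The calculation also gives a -32.7 kcal/mol reaction energy in electronic energy between the minima at the two ends of the path at B3LYP-D3(BJ)/def2-SVP in the gas phase.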